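`C/[N:8]=[C:7](C)/[CH:6]=[C:2](/C)[O:5][C:1](=O)c1ccncc1>>C[N:8](/[C:7](C)=[CH:6]\[C:2](C)=[O:5])[C:1](=O)c1ccncc1`

`C/[N:8]=[C:7](C)/[CH:6]=[C:2](/C)[O:5][C:1](=O)c1ccoc1>>C[N:8](/[C:7](C)=[CH:6]\[C:2](C)=[O:5])[C:1](=O)c1ccoc1`

The two reactions drawn here belong to one class: read from left to right, each is a 1,5-shift of an acyl group from oxygen to nitrogen.

What stays the same in both reactions is the frame of labelled atoms. Each reactant is an enol ester that also holds an imine: a chain of five atoms runs from O5 through C2, C6 and C7 to N8. C2 and C6 are joined by a double bond, and C7 and N8 by another. C2 and C7 each carry a methyl group, C6 carries a hydrogen, and N8 carries a methyl group of its own. O5 is bonded to the carbonyl carbon C1. In both reactions the bond N8-C1 forms and the bond O5-C1 breaks. In the same step, C7-C6 and C2-O5 each rise to a double bond, while N8-C7 and C6-C2 each drop to a single bond.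

The one group that differs stands directly on C1, the atom that gains the bond to N8 and loses the bond to O5. In the 4-pyridyl member it is a six-membered ring whose ring nitrogen lies opposite the ring carbon bonded to C1. In the 3-furyl member it is a five-membered ring bonded to C1 through a ring carbon that is one atom removed from the ring oxygen. Each product is an amide at N8 that also holds a ketone at C2.

The two barriers have the same kind of zero: the reactant at its lowest located minimum; the geometries come from the gas phase for both media; the barriers are given in electronic energy, all of them at B3LYP-D3(BJ)/def2-SVP; gaps of 1.0 kcal/mol or less are left uncalled.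

The 4-pyridyl member comes to a barrier of 5.2 kcal/mol in the gas phase, the 3-furyl member to one of 6.8 kcal/mol; the 4-pyridyl member's is the lower by 1.6 kcal/mol.

The 4-pyridyl member's barrier stands at 2.4 kcal/mol and the 3-furyl member's at 4.4 kcal/mol in a conductor-like polarizable continuum model of acetonitrile: the 4-pyridyl member has the lower barrier, by 2.0 kcal/mol.

The change from the gas phase to the conductor-like model of acetonitrile moves the 4-pyridyl member's barrier by -2.8 kcal/mol and the 3-furyl member's by -2.4 kcal/mol; the gap, the 3-furyl member's barrier less the 4-pyridyl member's, goes from +1.6 kcal/mol to +2.0 kcal/mol: a move of 0.4 kcal/mol.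

With 151 pairs of 137 reactions of this class counted, the sizes of the moves have these medians: 1.1 kcal/mol for a barrier, 0.7 kcal/mol for a gap; for eight of ten gaps the move is 1.5 kcal/mol or less; taken over the 92 pairs whose gap is called in the gas phase: the same order in the conductor-like model of acetonitrile in 83, the other order in none, too close to call in 9; the class's count takes in this pair too.

For a further pair of this class, the gap in the conductor-like model of acetonitrile is estimated as the gap in the gas phase, plus or minus 1.5 kcal/mol in eight cases of ten; a barrier by itself moves by 1.1 kcal/mol in the median, more than a gap (0.7 kcal/mol) but less than twice as far; how true the continuum model is lies outside these numbers.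

The gap of this pair moves by 0.4 kcal/mol, which lies within the 1.5 kcal/mol that covers eight cases of ten; the pair's order holds: the 4-pyridyl member has the lower barrier in the gas phase and in the conductor-like model of acetonitrile.

How often such an estimate holds was counted on some computed cases of the class; for further cases it may hold less often.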